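In `C/[N:1]=[CH:5]/[CH:7]=[C:3](/C)[O:8][C:4](C)=O>>C[N:1](/[CH:5]=[CH:7]\[C:3](C)=[O:8])[C:4](C)=O`, N1-C4 has to be made and O8-C4 has to be broken. The step drawn here, read from left to right, is a 1,5-shift of an acyl group from oxygen to nitrogen. The reactant is an imine and an enol ester in one chain. N1 carries a methyl group and is doubly bonded to C5, a carbon with one hydrogen. C5 is singly bonded to C7, which also bears one hydrogen, and C7 is doubly bonded to C3. C3 carries a methyl group and O8, the ester oxygen that links it to C4. C4 is the carbonyl carbon of an acetyl group, bearing a methyl group and a doubly bonded oxygen of its own. The product is an amide and a ketone joined through a carbon-carbon double bond. N1 is the amide nitrogen, singly bonded to its methyl group, to C4 and to C5. Along the chain from N1 to O8, the drawing changes at each link: N1-C5 drops to a single bond, C5-C7 rises to a double bond, C7-C3 drops to a single bond, and C3-O8 rises to a double bond. Nothing was optimised in a solvent model: the gas-phase geometries are kept, and the energy in such a model is computed on them as they are; each barrier stands above the reactant at its lowest located minimum; one level serves throughout, B3LYP-D3(BJ)/def2-SVP, and the energies are electronic. This step's barrier is 8.2 kcal/mol in the gas phase and 7.4 kcal/mol in a conductor-like polarizable continuum model of toluene, and the shift is -0.8 kcal/mol. Among the steps counted for the class, 155 in all, a median shift of -0.9 kcal/mol is found, and a span of -1.5 kcal/mol to -0.2 kcal/mol for eight of ten; this step belongs to those counted and lies within that span. With a further step of the class in view, the barrier in the conductor-like model of toluene is estimated as the one in the gas phase less 0.9 kcal/mol, the margin being 0.7 kcal/mol, the span's greatest distance from the median; the margin takes up the spread of the shift: how near a continuum model comes to a real solvent is another matter; at 0.7 kcal/mol the margin is over half of the median's 0.9 kcal/mol: the rule says which way the barrier shifts rather than how far. Carried out on this step, the rule gives 8.2 kcal/mol less 0.9 kcal/mol, that is 7.3 kcal/mol; the calculation in the conductor-like model of toluene gives 7.4 kcal/mol, and that leaves 0.1 kcal/mol, inside the margin; had nothing been taken off, 0.8 kcal/mol would lie between the two.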